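What sits on the reacting atoms? The ring of `CO[Si](OC)(OC)[c:8]1[n:7][n:10][cH:9][n:11][n:3]1` has six atoms, four of them nitrogen. Its carbon C8 bears the trimethoxysilyl group, and its carbon C9 bears one hydrogen. In `[CH2:6]=[CH:5]C#N`, C5 bears the cyano group and C6 is a methylene end. The whole step, with labels, is `CO[Si](OC)(OC)[c:8]1[n:7][n:10][cH:9][n:11][n:3]1.N#C[CH:5]=[CH2:6]>>CO[Si](OC)(OC)[C@@:8]12[N:7]=[N:10][C@@H:9]([N:11]=[N:3]1)[CH2:6][C@@H:5]2C#N`. As drawn, from left to right, this step is a Diels-Alder reaction of an azine with an alkene or allene. Two bonds form, C8-C5 and C9-C6. C5-C6 drops to a single bond, N3-N11 rises to a double bond, and N7-N10 rises to a double bond.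

How hard should that be? The forecaster reasoned that the ring would be strongly short of electrons and that the rate would hang on what the alkene could donate. It reasoned that the cyano group on C5 would make the alkene a poor partner, so the barrier should stand above that of an alkene with a donating substituent. It expected the silyl group on C8 to add a further cost where C5 attaches. And the energy of the step? The forecaster argued that two new sigma bonds should outweigh the lost alkene pi bond and the weak pi system of the ring. It thought the ring would give up limited stabilisation, and it expected the two azo linkages to keep the release of energy within bounds.

What must be fixed before any barrier is quoted? The convention comes first: here the level is ωB97M-V/def2-TZVP//B3LYP-D3(BJ)/def2-SVP in the gas phase, energies are told in electronic energy and a barrier is measured from the separated molecules, save where something else is named. The saddle point then stands at a barrier of 12.7 kcal/mol in electronic energy above the separated molecules at ωB97M-V/def2-TZVP//B3LYP-D3(BJ)/def2-SVP in the gas phase. The blind forecast of 23.0 kcal/mol for the barrier in electronic energy above the separated molecules at ωB97M-V/def2-TZVP//B3LYP-D3(BJ)/def2-SVP in the gas phase turned out 10.3 kcal/mol too high.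

Is a bare electronic figure the one to quote? Zero-point motion is the first correction to ask about, and it brings a barrier of 14.6 kcal/mol in electronic energy with zero-point energy above the separated molecules at ωB97M-V/def2-TZVP//B3LYP-D3(BJ)/def2-SVP in the gas phase. Thermal terms come next, with a barrier of 13.5 kcal/mol in enthalpy above the separated molecules at ωB97M-V/def2-TZVP//B3LYP-D3(BJ)/def2-SVP in the gas phase. For free energy the calculation arrives at a barrier of 29.0 kcal/mol in free energy (harmonic, 1 atm) above the separated molecules at ωB97M-V/def2-TZVP//B3LYP-D3(BJ)/def2-SVP in the gas phase. And the low modes? Their treatment yields a barrier of 28.9 kcal/mol in free energy (low modes after Grimme, 1 atm) above the separated molecules at ωB97M-V/def2-TZVP//B3LYP-D3(BJ)/def2-SVP in the gas phase. The standard state of a free energy for dissolved species is a fixed reference concentration, a mole per litre, at which each species is counted. On that footing the harmonic treatment yields a barrier of 27.1 kcal/mol in free energy (harmonic, 1 M) above the separated molecules at ωB97M-V/def2-TZVP//B3LYP-D3(BJ)/def2-SVP in the gas phase. The remaining variant is a barrier of 27.0 kcal/mol in free energy (low modes after Grimme, 1 M) above the separated molecules at ωB97M-V/def2-TZVP//B3LYP-D3(BJ)/def2-SVP in the gas phase.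

Counted from where, though? The two partners also form a complex at the reactant end of the path, and from that minimum the count comes to a barrier of 19.3 kcal/mol in electronic energy above the complex of the two partners at ωB97M-V/def2-TZVP//B3LYP-D3(BJ)/def2-SVP in the gas phase. The same zero carries a barrier of 23.9 kcal/mol in free energy (harmonic, 1 M) above the complex of the two partners at ωB97M-V/def2-TZVP//B3LYP-D3(BJ)/def2-SVP in the gas phase. How far apart do the two zeros lie? Counted from the complex of the two partners the barrier in electronic energy at B3LYP-D3(BJ)/def2-SVP in the gas phase is 9.7 kcal/mol higher than counted from the separated molecules. Keep basis-set superposition in mind: with a double-zeta basis, partners that sit close use each other's basis functions, so the complex and the saddle point both come out a few kcal/mol too low relative to the separated molecules.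

Where does the step lead? The step has a reaction energy of -16.6 kcal/mol in electronic energy between the minima at the two ends of the path at ωB97M-V/def2-TZVP//B3LYP-D3(BJ)/def2-SVP in the gas phase. The path has a reaction energy of -11.1 kcal/mol in electronic energy between the minima at the two ends of the path at B3LYP-D3(BJ)/def2-SVP in the gas phase. The calculation finds a reaction energy of -23.1 kcal/mol in electronic energy between the separate, relaxed molecules of the two sides at ωB97M-V/def2-TZVP//B3LYP-D3(BJ)/def2-SVP in the gas phase. The blind forecast of -20.0 kcal/mol for the reaction energy in electronic energy between the separate, relaxed molecules of the two sides at ωB97M-V/def2-TZVP//B3LYP-D3(BJ)/def2-SVP in the gas phase turned out 3.1 kcal/mol too high.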